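The forecaster could see the two reactants, the product and the bonds that change, and it could see no computed energy, length or charge. The reaction as drawn is `Clc1ccc([C:6]([CH:3]=[C:8]=[O:9])=[O:4])cc1.[CH2:10]=[O:2]>>Clc1ccc([C:6]2=[CH:3][C:8](=[O:9])[O:2][CH2:10][O:4]2)cc1`. As drawn, from left to right, this step is a [4+2] cycloaddition of an alpha-oxoketene with a carbonyl compound to a 1,3-dioxin-4-one. Partner A is `[O:9]=[C:8]=[CH:3][C:6](=[O:4])c1ccc(Cl)cc1`, which bears C3, O4, C6, C8 and O9, and partner B is `[CH2:10]=[O:2]`, which bears O2 and C10. In partner A, C6 carries the para-chlorophenyl ring, O4 is the ketone oxygen on C6, and C8 is the central ketene carbon, bonded to C3 and O9. O2 and C10 are the two ends of the carbonyl group of partner B. The product is a six-membered ring. Two new bonds form, O4-C10 and C8-O2. In the drawing, O4-C6, C3-C8 and C10-O2 each drops to a single bond, and C6-C3 rises to a double bond.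

The forecaster reasoned that C8 should be the most electrophilic site, flanked by O9 and conjugated to the ketone. It reasoned that the lone pair of O2 would reach toward C8 first. The forecaster expected C8-O2 to be short at the transition state. It expected O4-C10 to stay long, since the weakly nucleophilic O4 would engage C10 only once O2 had begun to donate into the ketene. The forecaster reasoned that a high-energy cumulated ketene going over into two stable carbon-oxygen single bonds should make the step strongly downhill. It concluded that the transition state should lie early on the path, and it guessed a figure for the barrier above the complex of the partners.

The geometry of the saddle point comes first. The optimised structure has O4-C10 at 2.20 Å at the transition state. The forecast of 2.30 Å for O4-C10 was 0.10 Å too long, which counts as a hit. The same structure has C8-O2 at 2.17 Å. For this distance, the forecast of 1.80 Å for C8-O2 was 0.37 Å too short. The ring of the product carries O4-C10 at 1.42 Å at the product end of the path and C8-O2 at 1.38 Å.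

Bond orders give a second view of the same structure. The charges are IAO charges and the bond orders are of Wiberg's kind, in the IAO basis, at B3LYP-D3(BJ)/def2-SVP. The two forming bonds appear as O4-C10 with a bond order of 0.16 at the transition state and C8-O2 with a bond order of 0.16. Inside partner A stand C6-C3 with a bond order of 1.16, O4-C6 with a bond order of 1.63 and C3-C8 with a bond order of 1.50. Partner B keeps C10-O2 with a bond order of 1.78. O4-C10 has made 15% of its change in bond order, and C8-O2 has made 16% of its change in bond order. On average the two forming bonds stand at 15% of their change in bond order, and the calculation adds a synchronicity of 0.96 at the transition state. On the place of the saddle point along the path, the blind forecast that the transition state would be early holds: this is an early transition state.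

Next come the frontier orbitals of the separate partners. Partner A has the HOMO of partner A at -7.1 eV at B3LYP-D3(BJ)/def2-SVP and the LUMO of partner A at -2.0 eV at B3LYP-D3(BJ)/def2-SVP. Partner B has the HOMO of partner B at -7.4 eV at B3LYP-D3(BJ)/def2-SVP and the LUMO of partner B at -1.3 eV at B3LYP-D3(BJ)/def2-SVP. The gap from the HOMO of partner B to the LUMO of partner A at B3LYP-D3(BJ)/def2-SVP, 5.3 eV, is smaller than the gap from the HOMO of partner A to the LUMO of partner B at B3LYP-D3(BJ)/def2-SVP, 5.8 eV. Between the partners the calculation finds a net charge of -0.01 e on partner A at the transition state and a net charge of 0.01 e on partner B at the transition state.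

The energies close the account. Energies are given in electronic energy at ωB97M-V/def2-TZVP//B3LYP-D3(BJ)/def2-SVP in the gas phase, unless something else is named, and a barrier is counted from the complex of the two partners. Reshaping the partners has its price: the electronic distortion energy of partner A at B3LYP-D3(BJ)/def2-SVP in the gas phase, 9.8 kcal/mol, is larger than that of partner B, 1.0 kcal/mol. Against this price stands an electronic interaction energy of -13.0 kcal/mol between the two distorted partners at the transition state at B3LYP-D3(BJ)/def2-SVP in the gas phase. Over the whole step the calculation arrives at a reaction energy in electronic energy between the minima at the two ends of the path at ωB97M-V/def2-TZVP//B3LYP-D3(BJ)/def2-SVP in the gas phase that comes to -30.0 kcal/mol. The computed step has a 7.9 kcal/mol barrier in electronic energy above the complex of the two partners at ωB97M-V/def2-TZVP//B3LYP-D3(BJ)/def2-SVP in the gas phase. The blind forecast of 11.0 kcal/mol for the barrier in electronic energy above the complex of the two partners at ωB97M-V/def2-TZVP//B3LYP-D3(BJ)/def2-SVP in the gas phase was 3.1 kcal/mol too high.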